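The 3-fluorophenyl member: `C[C:9](=[O:2])[N:8](c1cccc(F)c1)[SiH3:6]>>C/[C:9]([O:2][SiH3:6])=[N:8]\c1cccc(F)c1`. The propyl member: `CCC[N:8]([SiH3:6])[C:9](C)=[O:2]>>CCC/[N:8]=[C:9](\C)[O:2][SiH3:6]`. Each of the two reactions drawn here, read from left to right, is a 1,3-shift of a silyl group from nitrogen to oxygen.

Same in both: the core. Each reactant is an acetamide with a silyl group on its nitrogen. C9 carries a methyl group, is double-bonded to O2 and single-bonded to N8, and N8 also holds Si6, which bears three hydrogens. The bond changes are identical for the two members. Si6-O2 forms and Si6-N8 breaks, so the silyl group ends up on the oxygen. In the same step, C9-O2 drops to a single bond and N8-C9 rises to a double bond.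

The one thing changed is the third substituent on N8, so it sits directly on a reacting atom, the nitrogen that gives up the silyl group. In the 3-fluorophenyl member, that substituent is a benzene ring joined to N8 through one ring carbon, with fluorine at the meta position to that carbon, off the reacting atoms. In the propyl member, it is an unbranched chain of three carbons joined to N8 through its end carbon. The products are the matching silyl imidates, one with the 3-fluorophenyl group on the imine nitrogen N8, the other with the propyl group there.

For either member a barrier is the height above the reactant at its lowest located minimum; one set of geometries, from the gas phase, serves both media; electronic energy and the level B3LYP-D3(BJ)/def2-SVP apply to every barrier here; which barrier is the lower is said only for gaps over 1.0 kcal/mol.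

In the gas phase the calculation gives 12.2 kcal/mol for the 3-fluorophenyl member and 14.0 kcal/mol for the propyl member; the 3-fluorophenyl member's is the lower by 1.8 kcal/mol.

In a conductor-like polarizable continuum model of toluene one finds a barrier of 12.3 kcal/mol for the 3-fluorophenyl member and of 14.1 kcal/mol for the propyl member; the 3-fluorophenyl member's is the lower by 1.8 kcal/mol.

From the gas phase to the conductor-like model of toluene the 3-fluorophenyl member's barrier moves by +0.1 kcal/mol and the propyl member's by +0.1 kcal/mol: taken as the propyl member's barrier less the 3-fluorophenyl member's, the gap is +1.8 kcal/mol before the change and after, the same to the tenth.

Taking the counted pairs of the class together, 244 pairs of 171 reactions, 0.4 kcal/mol is the median size of a barrier's move and 0.1 kcal/mol that of a gap's; eight of ten gaps move by 0.3 kcal/mol or less; where the gap is called in the gas phase, in 162 pairs, the order holds in the conductor-like model of toluene in 155, turns in none and is too close to call in 7; this pair is among those counted.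

When a further pair of the class is taken up, the gap in the conductor-like model of toluene is estimated as the gap in the gas phase, plus or minus 0.3 kcal/mol in eight cases of ten; a single barrier is another matter: its median move, 0.4 kcal/mol, is at least twice the gap's, 0.1 kcal/mol; the 0.3 kcal/mol comes from the spread of the gaps' moves and says nothing of the error of the continuum model.

The gap of this pair moves by 0.0 kcal/mol, which lies within the 0.3 kcal/mol that covers eight cases of ten; the order of the two holds, with the 3-fluorophenyl member the lower in the gas phase as in the conductor-like model of toluene.

How often such an estimate holds was counted on some computed cases of the class; for further cases it may hold less often.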